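`CC(C)(C)[C@@H:5]1[C:1](C)=[CH:4][O:2]1>>CC(C)(C)/[CH:5]=[C:1](\C)[CH:4]=[O:2]`

`CC(C)(C)O[C@@H:5]1[C:1](C)=[CH:4][O:2]1>>CC(C)(C)O/[CH:5]=[C:1](\C)[CH:4]=[O:2]`

Taken from left to right as drawn, the one reaction is a four-electron ring opening of a 2H-oxete and so is the other.

The tert-butyl member and the tert-butoxy member have the same kind of ring on the left-hand side: four atoms, one oxygen and three carbons, with one carbon-carbon double bond inside it. The labels also run the same way in both drawings: O2 is joined to C4 and C5, C4 is double-bonded to C1, and C1 is joined to C5, closing the ring. On the right-hand side of each reaction stands an open chain that ends in an aldehyde, with C4 as the aldehyde carbon and O2 as its oxygen. O2-C5 breaks, and the ring is gone with it. C1-C5 rises to a double bond. O2-C4 rises to a double bond. C4-C1 drops to a single bond. The one group that is changed sits on C5: the tert-butyl member carries a tert-butyl group there, bound through carbon, and the tert-butoxy member carries a tert-butoxy group, bound through oxygen. On the left-hand side, the group stands directly on the ring carbon that holds O2. On the right-hand side, it stands directly on C5 at the far end of the chain from O2, on an atom of the C1-C5 double bond.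

Lower means further towards the negative; at 1.0 kcal/mol or less apart, two reaction energies are too close to call; right-hand side less left-hand side, taken between the reactant and the product, each at its lowest located minimum: that is either member's reaction energy; gas phase and electronic energy are common to the four reaction energies; the same structures, those optimised at B3LYP-D3(BJ)/def2-SVP, are used at both levels.

Taken at B3LYP-D3(BJ)/def2-SVP, the reaction energy is -21.5 kcal/mol in the tert-butyl member's case and -31.7 kcal/mol in the tert-butoxy member's; the two differ by 10.2 kcal/mol, with the tert-butoxy member the lower.

At B3LYP-D3(BJ)/def2-TZVP the tert-butyl member shows a reaction energy of -23.0 kcal/mol, the tert-butoxy member one of -33.4 kcal/mol; the difference comes to 10.4 kcal/mol, and the lower value belongs to the tert-butoxy member.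

The difference, the tert-butoxy member's reaction energy less the tert-butyl member's, is itself a reaction energy: that of a formal exchange, the tert-butoxy member's reaction run forwards and the tert-butyl member's run backwards.

The shifts from B3LYP-D3(BJ)/def2-SVP to B3LYP-D3(BJ)/def2-TZVP are -1.5 kcal/mol (the tert-butyl member) and -1.7 kcal/mol (the tert-butoxy member); that takes the difference from -10.2 kcal/mol to -10.4 kcal/mol: a change of 0.2 kcal/mol.

In this class, where 368 pairs of 264 reactions are counted, a reaction energy shifts by 0.9 kcal/mol in the median, a difference by 0.6 kcal/mol (sizes only); eight in ten differences change by 1.2 kcal/mol at most; of 303 pairs with a lower member at B3LYP-D3(BJ)/def2-SVP, that member is still the lower at B3LYP-D3(BJ)/def2-TZVP in 286, the other one in none, and the call is too close in 17; that count includes this pair.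

For one more pair from the class, carry the difference at B3LYP-D3(BJ)/def2-SVP over unchanged; eight times out of ten the difference at B3LYP-D3(BJ)/def2-TZVP lies within 1.2 kcal/mol of that; the lower member stays the lower in 286 of 303 pairs that can be ranked; one reaction energy alone shifts by 0.9 kcal/mol in the median, more than the 0.6 kcal/mol of a difference but short of double; whether either level is right in itself, these counts do not say.

For this pair the rule is off by 0.2 kcal/mol, a miss within the 1.2 kcal/mol that covers eight pairs in ten; the ranking is the same both times: the tert-butoxy member lies lower at B3LYP-D3(BJ)/def2-SVP and at B3LYP-D3(BJ)/def2-TZVP.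

How often such an estimate holds was counted on some computed cases of the class; for further cases it may hold less often.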